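Let's begin with the drawing, and look at what sits on the reacting atoms in `CC(=O)/[CH:1]=[N+:9](/C)[O-:2].C/[N:5]=[CH:7]/CC(F)(F)F>>CC(=O)[C@@H:1]1[N:9](C)[O:2][N:5](C)[C@H:7]1CC(F)(F)F`. What do you see on the left? C1 carries an acetyl group and is double-bonded to N9. N9 bears a methyl group and O2, with a formal positive charge on N9 and a formal negative charge on O2. In the partner, N5 bears a methyl group and is double-bonded to C7, and C7 carries a methylene group with the trifluoromethyl group on it.

Which bonds change? C1-C7 forms and O2-N5 forms, two new bonds. C1-N9 drops to a single bond, and C7-N5 drops to a single bond. C1, N9, O2, N5 and C7 make up a five-membered ring in the product. The step drawn here, read from left to right, is a 1,3-dipolar cycloaddition of a nitrone to an imine. This way round is one of two ways in which these two partners could add; calculation alone does not settle which way such partners take in an experiment.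

Now to the calculation. The saddle point and the minima on both sides were optimised at B3LYP-D3(BJ)/def2-SVP, and every other level is a single point on those geometries. At the saddle point the reacting atoms form a ring of five atoms, and the arrangement is exo, with the acetyl carbonyl group s-trans to the C1-N9 double bond. How high is the barrier at the geometry's own level, and how far does the number differ at the others? One convention comes first: unless the sentence names something else, read every energy as electronic energy at B3LYP-D3(BJ)/def2-SVP in the gas phase and every barrier as measured from the separated molecules.

You take the shifts in turn. For the first single point, with B3LYP-D3(BJ)/def2-SVP as the reference, M06-2X/6-311+G(d,p)//B3LYP-D3(BJ)/def2-SVP gives a barrier, counted from the separated molecules, that is 4.4 kcal/mol higher, in electronic energy in the gas phase. Change the basis set alone, and with B3LYP-D3(BJ)/def2-SVP as the reference, M06-2X/def2-TZVP//B3LYP-D3(BJ)/def2-SVP gives a barrier, counted from the separated molecules, that is 7.3 kcal/mol higher, in electronic energy in the gas phase. What about a new functional on the first basis set? For this saddle point, with B3LYP-D3(BJ)/def2-SVP as the reference, ωB97X-D/6-311+G(d,p)//B3LYP-D3(BJ)/def2-SVP gives a barrier, counted from the separated molecules, that is 4.0 kcal/mol higher, in electronic energy in the gas phase. And the last level? Here, with B3LYP-D3(BJ)/def2-SVP as the reference, PBE0-D3(BJ)/def2-SVP//B3LYP-D3(BJ)/def2-SVP gives a barrier, counted from the separated molecules, that is 2.0 kcal/mol lower, in electronic energy in the gas phase.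

So what are the barriers themselves? The reference level has a barrier of 20.8 kcal/mol at B3LYP-D3(BJ)/def2-SVP in the gas phase, in electronic energy, above the separated molecules. The first single point gives a barrier of 25.2 kcal/mol at M06-2X/6-311+G(d,p)//B3LYP-D3(BJ)/def2-SVP in the gas phase, in electronic energy, above the separated molecules. The second comes to a barrier of 28.1 kcal/mol at M06-2X/def2-TZVP//B3LYP-D3(BJ)/def2-SVP in the gas phase, in electronic energy, above the separated molecules. The third stands at a barrier of 24.8 kcal/mol at ωB97X-D/6-311+G(d,p)//B3LYP-D3(BJ)/def2-SVP in the gas phase, in electronic energy, above the separated molecules. The fourth has a barrier of 18.8 kcal/mol at PBE0-D3(BJ)/def2-SVP//B3LYP-D3(BJ)/def2-SVP in the gas phase, in electronic energy, above the separated molecules.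

And what of the product, the ring you counted in the drawing? Keep the same order of levels. The reference level has a reaction energy of 4.7 kcal/mol at B3LYP-D3(BJ)/def2-SVP in the gas phase, in electronic energy, between the separate, relaxed molecules of the two sides. The first single point gives a reaction energy of 0.8 kcal/mol at M06-2X/6-311+G(d,p)//B3LYP-D3(BJ)/def2-SVP in the gas phase, in electronic energy, between the separate, relaxed molecules of the two sides. The second comes to a reaction energy of 3.4 kcal/mol at M06-2X/def2-TZVP//B3LYP-D3(BJ)/def2-SVP in the gas phase, in electronic energy, between the separate, relaxed molecules of the two sides. The third stands at a reaction energy of 3.5 kcal/mol at ωB97X-D/6-311+G(d,p)//B3LYP-D3(BJ)/def2-SVP in the gas phase, in electronic energy, between the separate, relaxed molecules of the two sides. The fourth has a reaction energy of -1.6 kcal/mol at PBE0-D3(BJ)/def2-SVP//B3LYP-D3(BJ)/def2-SVP in the gas phase, in electronic energy, between the separate, relaxed molecules of the two sides.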